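Let us put both sides on the board: `C/[N+:3]([O-:4])=[CH:9]/C1CC1.C[C:7]#[C:8]c1ccoc1>>C[N:3]1[O:4][C:7](C)=[C:8](c2ccoc2)[C@@H:9]1C1CC1`. On the left, N3 carries a methyl group and O4, while C9 carries a hydrogen and a cyclopropyl group. In the partner, C7 carries a methyl group and C8 carries the furan ring. As drawn, from left to right, this step is a 1,3-dipolar cycloaddition of a nitrone to an alkyne. Two bonds must form, C9-C8 and O4-C7. C9-N3 drops to a single bond. At the transition state the reacting atoms make a ring of five atoms.

How high should the climb be? The forecaster reasoned that an internal alkyne would cost more to approach than a terminal one. It expected the cyclopropyl group on C9 to add to that cost. The forecaster thought the furyl group a mild activator. It expected no large electronic lowering from a weakly polarized alkyne. The forecaster expected a barrier somewhat higher than for an activated alkene.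

And what should the step release? The forecaster reasoned that trading the triple bond and the nitrone pi system for two sigma bonds and a new carbon-carbon double bond should be strongly exothermic. It expected the new double bond to keep conjugation with the furan ring.

Now we need energies, and we agree on how to quote them. Energies are given in electronic energy at ωB97M-V/def2-TZVP//B3LYP-D3(BJ)/def2-SVP in the gas phase and a barrier is counted from the separated molecules, unless something else is named. For this saddle point the calculation gives a barrier of 13.8 kcal/mol in electronic energy above the separated molecules at ωB97M-V/def2-TZVP//B3LYP-D3(BJ)/def2-SVP in the gas phase. The blind forecast of 16.0 kcal/mol for the barrier in electronic energy above the separated molecules at ωB97M-V/def2-TZVP//B3LYP-D3(BJ)/def2-SVP in the gas phase came out 2.2 kcal/mol too high.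

Where do we count from? At the reactant end of the path the two partners sit in a complex, and that minimum carries a barrier of 21.3 kcal/mol in electronic energy above the complex of the two partners at ωB97M-V/def2-TZVP//B3LYP-D3(BJ)/def2-SVP in the gas phase. How far apart do the two zeros lie? Counted from the complex of the two partners the barrier in electronic energy at B3LYP-D3(BJ)/def2-SVP in the gas phase is 9.6 kcal/mol higher than counted from the separated molecules. One caution: in a basis of this size each partner borrows the other's basis functions once the two are close, which lowers the complex and the transition state by a few kcal/mol against the separated molecules (basis-set superposition).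

Now we keep the geometries and change only the method behind the energy. On the geometries optimised at B3LYP-D3(BJ)/def2-SVP, the saddle point's and those of the minima on both sides, the barrier in electronic energy above the separated molecules in the gas phase comes to 9.7 kcal/mol at B3LYP-D3(BJ)/def2-SVP, 19.6 kcal/mol at B3LYP/6-31G(d), 13.9 kcal/mol at M06-2X/6-311+G(d,p), 11.4 kcal/mol at M06-2X/6-31G(d) and 13.8 kcal/mol at ωB97M-V/def2-TZVP. We can also take the shifts one at a time. In electronic energy in the gas phase, the change from B3LYP-D3(BJ)/def2-SVP to B3LYP/6-31G(d)//B3LYP-D3(BJ)/def2-SVP raises the barrier, counted from the separated molecules, by 9.9 kcal/mol. Next, in electronic energy in the gas phase, the change from B3LYP-D3(BJ)/def2-SVP to M06-2X/6-311+G(d,p)//B3LYP-D3(BJ)/def2-SVP raises the barrier, counted from the separated molecules, by 4.2 kcal/mol. Then, in electronic energy in the gas phase, the change from B3LYP-D3(BJ)/def2-SVP to M06-2X/6-31G(d)//B3LYP-D3(BJ)/def2-SVP raises the barrier, counted from the separated molecules, by 1.7 kcal/mol.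

Where does the step lead? The path has a -41.9 kcal/mol reaction energy in electronic energy between the minima at the two ends of the path at ωB97M-V/def2-TZVP//B3LYP-D3(BJ)/def2-SVP in the gas phase. The same two ends show a -37.6 kcal/mol reaction energy in electronic energy between the minima at the two ends of the path at B3LYP-D3(BJ)/def2-SVP in the gas phase. The separate molecules show a -50.2 kcal/mol reaction energy in electronic energy between the separate, relaxed molecules of the two sides at ωB97M-V/def2-TZVP//B3LYP-D3(BJ)/def2-SVP in the gas phase. The blind forecast of -40.0 kcal/mol for the reaction energy in electronic energy between the separate, relaxed molecules of the two sides at ωB97M-V/def2-TZVP//B3LYP-D3(BJ)/def2-SVP in the gas phase came out 10.2 kcal/mol too high.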